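`C=CC[N:6]=[N+:7]=[N-:5].COCC[C:3]#[CH:1]>>C=CC[n:6]1[n:7][n:5][c:3](CCOC)[cH:1]1`

`C=CC[N:6]=[N+:7]=[N-:5].FC[C:3]#[CH:1]>>C=CC[n:6]1[n:7][n:5][c:3](CF)[cH:1]1`

Each of the two reactions drawn here, read from left to right, is a 1,3-dipolar cycloaddition of an azide to an alkyne.

The two structures differ at one place: the methylene carbon bonded to C3 of the alkyne carries a methoxymethyl group in the methoxymethyl member and a fluorine atom in the fluoro member. That group stands on no reacting atom but on a neighbour of one, since the methylene carbon lies between it and C3. The azide in both members is allyl azide, whose chain of three nitrogens runs from N6, bonded to the allyl carbon, through the central N7 to the terminal N5. Its alkene takes no part in the drawn change. The other molecule in each member is a terminal alkyne, in which C1 bears the hydrogen and C3 bears the side chain. In both members two bonds form, N6-C1 and N5-C3, and no bond breaks. The atoms C1 and C3, joined by a triple bond in the alkyne, remain bonded to each other in the product. Each product is a triazole with a five-membered ring. Its ring atoms are N6, N7, N5, C3 and C1, and C1, which keeps its hydrogen, stands between the allyl-bearing N6 and the side chain on C3.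

No structure is optimised anew in the solvent model: the geometries are the gas-phase ones; all barriers here are electronic energies from one level, B3LYP-D3(BJ)/def2-SVP; a gap is called only where it is larger than 1.0 kcal/mol; either member's barrier starts from the separated molecules. For the methoxymethyl member the barrier in the gas phase is 14.5 kcal/mol, for the fluoro member it is 11.1 kcal/mol: the fluoro member has the lower barrier, by 3.4 kcal/mol. In a conductor-like polarizable continuum model of acetonitrile one finds a barrier of 16.3 kcal/mol for the methoxymethyl member and of 12.9 kcal/mol for the fluoro member; the gap is 3.4 kcal/mol, and the lower barrier is the fluoro member's. Between the gas phase and the conductor-like model of acetonitrile the two barriers move by +1.8 kcal/mol (the methoxymethyl member) and +1.8 kcal/mol (the fluoro member): taken as the fluoro member's barrier less the methoxymethyl member's, the gap is -3.4 kcal/mol before the change and after, the same to the tenth. For the 420 pairs counted in this class, which 327 reactions make up, the same change of medium moves a barrier by 2.0 kcal/mol in the median and a pair's gap by 0.3 kcal/mol, sizes without sign; eight of ten gaps move by 0.8 kcal/mol or less; among the 226 pairs with a called gap in the gas phase the order is the same in the conductor-like model of acetonitrile for 185, the other way round for none and too close to call for 41; the count takes in this pair too. If a further pair of this class is in question, carry the gap over from the gas phase to the conductor-like model of acetonitrile unchanged and allow 0.8 kcal/mol, which covers eight cases of ten; against a gap's 0.3 kcal/mol, a barrier's own median move is 2.0 kcal/mol: twice as much or more; these numbers are on the change of medium alone, not on how true the continuum model is. Here the gap moves by 0.0 kcal/mol, which is within the allowance of 0.8 kcal/mol; the order of the two holds, with the fluoro member the lower in the gas phase as in the conductor-like model of acetonitrile.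

How often such an estimate holds was counted on some computed cases of the class; for further cases it may hold less often.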